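`COC(=O)[CH:7]=[C:8](C)C.FC(F)(F)[C:4](=[O:2])[O:5][OH:3]>>COC(=O)[C@H:7]1[C:8](C)(C)[O:3]1.FC(F)(F)[C:4]([OH:2])=[O:5]`

`CC(=O)OC[CH:7]=[C:8](C)C.FC(F)(F)[C:4](=[O:2])[O:5][OH:3]>>CC(=O)OC[C@@H:7]1[C:8](C)(C)[O:3]1.FC(F)(F)[C:4]([OH:2])=[O:5]`

As drawn, from left to right, either reaction is an epoxidation of an alkene by a peracid (the Prilezhaev reaction).

One group separates the two drawings: the methoxycarbonyl member carries a methoxycarbonyl group on C7, and the acetoxymethyl member carries an acetoxymethyl group on that same atom. C7 is itself a reacting atom, so the changed group sits right on a carbon that picks up a new bond. In the methoxycarbonyl member the carbonyl carbon of that group is bonded straight to C7. In the acetoxymethyl member a methylene carbon stands on C7, and the acetate oxygen hangs from that methylene.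

The rest of the picture is shared. C7 bears one hydrogen and is double-bonded to C8, and C8 carries two methyl groups. The oxidant is trifluoroperacetic acid: its carbonyl carbon C4 holds a trifluoromethyl group, the carbonyl oxygen O2 and the peroxide oxygen O5, and O5 is joined to O3, which bears H3.

C7-O3 and C8-O3 form, and C7-C8 drops to a single bond. O3-O5 breaks. O3-H3 breaks too, and H3-O2 forms. C4-O2 drops to a single bond, and O5-C4 rises to a double bond.

Each alkene gives an epoxide, a three-membered ring with one oxygen in it. The ring carbon C7 keeps its group, and C8 keeps its two methyls. The peracid leaves as trifluoroacetic acid, with O5 as its carbonyl oxygen and O2 as its hydroxyl oxygen.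

For either member a barrier is the height above the separated molecules; all barriers here are electronic energies in the gas phase; a gap is called only where it is larger than 1.0 kcal/mol; both levels are asked on one set of geometries, optimised at B3LYP-D3(BJ)/def2-SVP.

The methoxycarbonyl member's barrier stands at 22.6 kcal/mol and the acetoxymethyl member's at 17.7 kcal/mol at M06-2X/def2-TZVP: the acetoxymethyl member has the lower one, by 4.9 kcal/mol.

The methoxycarbonyl member comes to a barrier of 18.2 kcal/mol at ωB97M-V/def2-TZVP, the acetoxymethyl member to one of 13.5 kcal/mol, a gap of 4.7 kcal/mol with the acetoxymethyl member as the lower.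

Between M06-2X/def2-TZVP and ωB97M-V/def2-TZVP the two barriers move by -4.4 kcal/mol (the methoxycarbonyl member) and -4.2 kcal/mol (the acetoxymethyl member): the gap (the acetoxymethyl member's barrier less the methoxycarbonyl member's) goes from -4.9 kcal/mol to -4.7 kcal/mol and so moves by 0.2 kcal/mol.

With 570 pairs of 412 reactions of this class counted, barriers move by 4.1 kcal/mol in the median, gaps by 0.2 kcal/mol, each taken without its sign; in eight of ten pairs the gap moves by 0.5 kcal/mol at most; among the 443 pairs with a called gap at M06-2X/def2-TZVP the order is the same at ωB97M-V/def2-TZVP for 422, the other way round for none and too close to call for 21; the count holds this pair too.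

With a further pair of the class in view, the gap at ωB97M-V/def2-TZVP is usually found within 0.5 kcal/mol of the gap at M06-2X/def2-TZVP; a single barrier is another matter: its median move, 4.1 kcal/mol, is at least twice the gap's, 0.2 kcal/mol; what is counted is how the change of level carries through a pair, not the error of either level.

Here the gap moves by 0.2 kcal/mol and so lies within the 0.5 kcal/mol that eight of ten keep; the pair's order holds: the acetoxymethyl member has the lower barrier at M06-2X/def2-TZVP and at ωB97M-V/def2-TZVP.

How often such an estimate holds was counted on some computed cases of the class; for further cases it may hold less often.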